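`N#CCCC[C:4](CCCC#N)=[O+:2][O-:3].[NH3:8]`

Two new bonds, C4-N8 and O3-H8, have to be made and one, N8-H8, has to be broken in the step drawn as `N#CCCC[C:4](CCCC#N)=[O+:2][O-:3].[NH3:8]>>N#CCCC[C:4](CCCC#N)([O:2][OH:3])[NH2:8]`. The step drawn here, read from left to right, is an addition of an N-H bond across a carbonyl oxide. The carbonyl oxide on the left has C4 as its central carbon, doubly bonded to O2; O2 carries a formal positive charge and is singly bonded to O3, which carries a formal negative charge. Beyond O2, C4 bears two identical chains, each of three methylene groups ending in a cyano group, and it carries no hydrogen. The partner is ammonia, a neutral molecule whose nitrogen, N8, bears three hydrogens, one of them named H8. The right side is a single neutral molecule with no formal charges. In it C4-O2 drops to a single bond, and C4 has four single-bonded neighbours: N8, O2 and one methylene carbon from each chain. H8 passes from N8 to O3. The atoms O2, O3 and H8 make up a hydroperoxy group on C4. N8, now with two hydrogens, is an amino group on the same carbon. The two levels differ in how the energy is computed, not in the structures: the geometries are those of B3LYP-D3(BJ)/def2-SVP; reaction energies are differences between the separate, relaxed molecules of the two sides; the energies are electronic, in the gas phase. At B3LYP/def2-SVP this step's reaction energy is -38.9 kcal/mol; at B3LYP-D3(BJ)/def2-SVP it is -43.0 kcal/mol; the shift is -4.1 kcal/mol. For this class (41 counted steps), the shift has its median at -6.8 kcal/mol; -8.6 kcal/mol to -5.0 kcal/mol holds eight of ten; not among those counted, this step lies over that span. With a further step of this class in hand, take 6.8 kcal/mol off its reaction energy at B3LYP/def2-SVP to estimate the one at B3LYP-D3(BJ)/def2-SVP; 1.8 kcal/mol is the margin, as far as that span reaches from the median; that margin is on the change of level alone. For this step the rule yields -38.9 kcal/mol less 6.8 kcal/mol, that is -45.7 kcal/mol; the calculation at B3LYP-D3(BJ)/def2-SVP has -43.0 kcal/mol; the two values lie 2.7 kcal/mol apart, outside the margin; if the 6.8 kcal/mol is left out, the gap comes to 4.1 kcal/mol.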